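In `COC[C:6]#[N+:1][C-:9](C)[CH:3]=[CH2:8]>>COC[C:6]1=[N:1][C:9](C)=[CH:3][CH2:8]1`, the bonds that have to be made and broken can be read off the drawing. C6-C8 forms, and no bond is drawn as broken. C6 carries the methoxymethyl group and stands in a triple bond to N1, which bears the formal positive charge. N1 is joined to C9, which bears the formal negative charge and the methyl group. C9 also carries the vinyl unit, with C3 attached to C9 and C8 as its terminal methylene. On the product side, C3-C8 drops to a single bond and C9-C3 rises to a double bond, while C9-N1 is drawn as a single bond on both sides. The triple bond at C6 is drawn as a double bond in the product, and both formal charges are gone. The product is drawn with a five-membered ring. That ring holds C6, N1, C9, C3 and C8, in this order, with C8 as its methylene, and the methoxymethyl and methyl groups stay on C6 and C9 as exocyclic substituents. As drawn, from left to right, this step is a 1,5-electrocyclisation of a C-vinyl nitrile ylide.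

The drawing leaves open the place of the transition state on the path, its height, and how far C6-C8 has come there. For what comes next, here the level is B3LYP-D3(BJ)/def2-SVP in the gas phase, energies are told in electronic energy and a barrier is measured from the minimum at the reactant end of the path, save where something else is named. Bond orders are Wiberg bond orders in the IAO basis. The path runs in one stage.

The bond to look at along the path is C6-C8: at 3% of the stretch of the path in which the bonds change, the electronic energy at B3LYP-D3(BJ)/def2-SVP in the gas phase is 7.6 kcal/mol above the minimum at the reactant end of the path, with C6-C8 at 2.78 Å (bond order 0.14). Where does the transition state lie? The transition state is reached at 34% of the stretch of the path in which the bonds change. How long is C6-C8 at that point, and what is its bond order? At 34% of the stretch of the path in which the bonds change, the electronic energy at B3LYP-D3(BJ)/def2-SVP in the gas phase is 11.3 kcal/mol above the minimum at the reactant end of the path, with C6-C8 at 2.42 Å (bond order 0.31). How high is the barrier? The computed climb comes out as an 11.3 kcal/mol barrier above the minimum at the reactant end of the path, in electronic energy at B3LYP-D3(BJ)/def2-SVP in the gas phase. Beside it stands a 9.5 kcal/mol barrier above the minimum at the reactant end of the path, in electronic energy at ωB97M-V/def2-TZVP//B3LYP-D3(BJ)/def2-SVP in the gas phase. How far has the forming bond come at the transition state? Early or late is judged here by the bond order: the forming bond has come 24% of its way at the transition state (early under 40%, late over 60%), which makes it early; the place on the way, in per cent of the stretch, is a second measure. Where on the stretch does C6-C8 reach the middle of its change? C6-C8 has made half of its change by 53% of the stretch of the path in which the bonds change.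

The bond to look at next is again C6-C8, now with C8 close to its ring partner C6: at 77% of the stretch of the path in which the bonds change, the electronic energy at B3LYP-D3(BJ)/def2-SVP in the gas phase is 10.1 kcal/mol below the minimum at the reactant end of the path, with C6-C8 at 1.91 Å (bond order 0.81). From the point at 77% of that stretch the energy has 32.6 kcal/mol yet to fall to the minimum at the product end of the path. The balance of the whole step is a -42.7 kcal/mol reaction energy between the minima at the two ends of the path, in electronic energy at B3LYP-D3(BJ)/def2-SVP in the gas phase. B3LYP-D3(BJ)/def2-SVP puts this step's reaction energy too high: on the same geometries ωB97M-V/def2-TZVP gives -51.3 kcal/mol.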